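In the reaction `C/[N:4]=[N+:1](\C)[N-:5]C(=O)C(F)(F)F.CO[C:2]#[CH:8]>>CO[C:2]1=[CH:8][N:5](C(=O)C(F)(F)F)[N:1](C)[N:4]1C`, the two ends of the three-nitrogen chain carry different groups: N4 bears a methyl group, N5 bears a trifluoroacetyl group, bonded through its carbonyl carbon, and the central N1 bears a second methyl group. On the alkyne, C2 bears a methoxy group, bonded through oxygen, and C8 bears a hydrogen. As drawn, from left to right, this step is a 1,3-dipolar cycloaddition of an azimine to an alkyne.

The azimine `C/[N:4]=[N+:1](\C)[N-:5]C(=O)C(F)(F)F` is an open chain of three nitrogens, N4, N1 and N5. N4-N1 is drawn as a double bond and N1-N5 as a single bond; N1 has a formal positive charge and N5 a formal negative charge. The alkyne `[CH:8]#[C:2]OC` has the triple bond C2-C8 at the end of its chain. The product `CO[C:2]1=[CH:8][N:5](C(=O)C(F)(F)F)[N:1](C)[N:4]1C` is one neutral molecule with a five-membered ring of three nitrogens and two carbons, running C2, C8, N5, N1, N4 and back to C2. Two bonds are new on the product side: N4-C2 joins one terminal nitrogen of the chain to the oxygen-bearing carbon, and N5-C8 joins the acylated terminal nitrogen to the carbon with the hydrogen. N4-N1 drops to a single bond. C2-C8 is a double bond in the product, inside the ring. No atom on the left parts from a partner on the right. The formal charges of the azimine have no counterpart in the product, where each of the three nitrogens has three single bonds.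

Both levels are run on one set of geometries, from B3LYP-D3(BJ)/def2-SVP; by reaction energy is meant the difference between the separate, relaxed molecules of the two sides; electronic energies in the gas phase are used throughout. For this step the calculation gives a reaction energy of -72.2 kcal/mol at B3LYP-D3(BJ)/def2-SVP and of -62.1 kcal/mol at B3LYP-D3(BJ)/def2-TZVP, a shift of +10.1 kcal/mol. Within the class, over 413 counted steps, shifts run from +7.8 kcal/mol to +11.4 kcal/mol in eight cases of ten, with a median of +9.5 kcal/mol; this step is among those counted and lies inside that span. On a further step of the class, the estimate of the reaction energy at B3LYP-D3(BJ)/def2-TZVP is the value at B3LYP-D3(BJ)/def2-SVP plus 9.5 kcal/mol, with a margin of 1.9 kcal/mol, as far as that span reaches from the median; that margin is on the change of level alone. Worked on this step, -72.2 kcal/mol plus 9.5 kcal/mol makes -62.7 kcal/mol; at B3LYP-D3(BJ)/def2-TZVP the calculation gives -62.1 kcal/mol; 0.6 kcal/mol apart, inside the margin.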